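Take the reaction as drawn for the 4-bromophenyl member: `Brc1ccc([S@:5]([S:4][CH3:7])=[O:2])cc1>>[CH2:7]=[S:4].Brc1ccc([S:5][OH:2])cc1`. The sulfinyl sulfur S5 bears O2, S4 and a ring carbon, the bromine stands para to S5, and S4 bears the methyl carbon C7. The second member, `CC(C)(C)[S@:5]([S:4][CH3:7])=[O:2]>>[CH2:7]=[S:4].CC(C)(C)[S:5][OH:2]`, has a tert-butyl group on S5 in place of the ring, and nothing else differs. Both reactants carry the same methyl group on S4, and H7 is one of its hydrogens. H7-O2 forms, H7-C7 breaks, S4-S5 breaks, S5-O2 drops to a single bond and C7-S4 rises to a double bond. The products are `[CH2:7]=[S:4]` and, for the two members, `[OH:2][S:5]c1ccc(Br)cc1` and `CC(C)(C)[S:5][OH:2]`. The varied group sits on S5, an atom that gives up a bond, and next to O2, the atom that receives H7.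

The forecaster reasoned that the tert-butyl group would push electron density onto S5 and O2. That should make O2 a better acceptor of H7, and it should also weaken S4-S5. The forecaster reasoned that the bromine-bearing ring would draw density away from S5 and O2. O2 should then be a poorer proton acceptor. The forecaster concluded that the tert-butyl member would have the lower barrier, and it guessed a definite figure for the gap.

Unless the sentence names something else, read every energy as electronic energy at ωB97M-V/def2-TZVP on geometries from B3LYP-D3(BJ)/def2-SVP in the gas phase and every barrier as measured from the reactant at its lowest located minimum. The blind forecast that the tert-butyl member would have the lower barrier holds: the barrier in electronic energy above the reactant at its lowest located minimum at ωB97M-V/def2-TZVP//B3LYP-D3(BJ)/def2-SVP in the gas phase for the 4-bromophenyl member, 29.9 kcal/mol, is higher than that for the tert-butyl member, 28.2 kcal/mol. As to the size of the gap, the blind forecast of 2.0 kcal/mol for the gap by which the tert-butyl member would lie below the other, both barriers taken in electronic energy above the reactant at its lowest located minimum at ωB97M-V/def2-TZVP//B3LYP-D3(BJ)/def2-SVP in the gas phase, came out 0.3 kcal/mol too large, which counts as a hit. In the calculation, the barrier in electronic energy above the reactant at its lowest located minimum at ωB97M-V/def2-TZVP//B3LYP-D3(BJ)/def2-SVP in the gas phase of the tert-butyl member lies 1.7 kcal/mol below that of the 4-bromophenyl member.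

What do the two transition states look like? The change sits on S5, and S4-S5 is the bond that touches it directly. H7-O2 stands on the neighbouring oxygen, and H7-C7 on the methyl end. The bond orders are of Wiberg's kind, in the IAO basis, at B3LYP-D3(BJ)/def2-SVP. The optimised structures have H7-O2 at 1.20 Å and H7-C7 at 1.41 Å and S4-S5 at 2.60 Å at the transition state of the 4-bromophenyl member, and H7-O2 at 1.17 Å and H7-C7 at 1.45 Å and S4-S5 at 2.58 Å at the transition state of the tert-butyl member. The two members are about the same in the H7-O2 distance, the S4-S5 distance, the mean share of their change in bond order that the three forming and breaking bonds have made and the synchronicity, all at the transition state. The remaining distance is the one at the methyl end: H7-C7 at the transition state of the tert-butyl member, 1.45 Å, is longer than that bond at the transition state of the 4-bromophenyl member, 1.41 Å. Within each member, at the transition state of the 4-bromophenyl member, H7-O2, H7-C7 and S4-S5 are about equally far along, and at the transition state of the tert-butyl member, H7-C7 and H7-O2 are about equally far along.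

The step ends at the separated products, and there the reaction energy in electronic energy between the separate, relaxed molecules of the two sides at ωB97M-V/def2-TZVP//B3LYP-D3(BJ)/def2-SVP in the gas phase for the 4-bromophenyl member, 26.1 kcal/mol, and that for the tert-butyl member, 26.6 kcal/mol, are about the same. Finally, the barrier in electronic energy above the reactant at its lowest located minimum at B3LYP-D3(BJ)/def2-SVP in the gas phase for the 4-bromophenyl member, 18.3 kcal/mol, and that for the tert-butyl member, 18.1 kcal/mol, are about the same.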